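Both paths share everything that can be drawn, and the drawing comes first: `C[C:5](C)=[N+:7](CC#N)[B-:6](F)(F)[CH2:4][CH:1]=[CH2:2]>>C[C:5](C)([CH2:2][CH:1]=[CH2:4])[N:7](CC#N)[B:6](F)F`. Reading the left side: B6 carries two fluorines and an allyl group, bound through its methylene end C4, with C1 and then C2 beyond it. B6 is also bonded to N7. N7 carries the cyanomethyl group and a double bond to C5, and C5 bears two methyl groups. Formal charges on this side: plus on N7, minus on B6.

Now the right side, `C[C:5](C)([CH2:2][CH:1]=[CH2:4])[N:7](CC#N)[B:6](F)F`. The allyl group sits on C5 and is attached by its other end. Keep the labels straight, they are easy to swap: C4 is the end on boron at the start, C2 is the end that arrives at C5. C5 starts with three bonded neighbours and ends with four; B6 starts with four and ends with three. The formal charges are gone. The two fluorines, the two methyl groups and the cyanomethyl group ride along unchanged, as drawn.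

The bookkeeping belongs to both paths: C2-C5 forms and C4-B6 breaks. C1-C4 rises to a double bond, C2-C1 drops to a single bond, and N7-C5 drops to a single bond. Walk round the reacting atoms: C2, C1, C4, B6, N7, C5, then back to C2. That is a ring of six atoms at the transition state, on each path.

The fork, then, lies in no bond at all. The two paths go by the shape of that ring at the saddle point: in the allyl shift over the chair the six atoms lie roughly as in the chair form of cyclohexane, in the allyl shift over the boat roughly as in its boat form.

Open questions for each shape. Where do C2-C5 and C4-B6 stand at the saddle point? How even is the change in the two bonds? Do the two shapes differ in barrier, and by how much? Does anything in the geometry go along with that?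

For the accounting on bonds, the bond orders are of Wiberg's kind, in the IAO basis, at B3LYP-D3(BJ)/def2-SVP.

Chair path: the optimised saddle point has 2.09 Å for C2-C5 and 1.80 Å for C4-B6 at the transition state of the allyl shift over the chair path, along with a synchronicity of 0.83 at the transition state of the allyl shift over the chair path. Boat path: this saddle point has 2.10 Å for C2-C5 and 1.89 Å for C4-B6 at the transition state of the allyl shift over the boat path, along with a synchronicity of 0.91 at the transition state of the allyl shift over the boat path. Set side by side, the two paths are about the same in the C2-C5 distance and the mean share of their change in bond order that the two forming and breaking bonds have made, all at the transition state.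

For the energies, unless something else is named, barriers are counted from the reactant at its lowest located minimum and given in electronic energy, in the gas phase, at ωB97M-V/def2-TZVP//B3LYP-D3(BJ)/def2-SVP. Both paths join one reactant to one product, and the reaction energy in electronic energy between the reactant and the product, each at its lowest located minimum at ωB97M-V/def2-TZVP//B3LYP-D3(BJ)/def2-SVP in the gas phase on the allyl shift over the boat path, -18.0 kcal/mol, and that on the allyl shift over the chair path, -18.0 kcal/mol, are about the same.

Now the climb to each saddle point. Going from the allyl shift over the boat path to the allyl shift over the chair path lowers the barrier in electronic energy above the reactant at its lowest located minimum at ωB97M-V/def2-TZVP//B3LYP-D3(BJ)/def2-SVP in the gas phase by 8.8 kcal/mol, from 20.4 kcal/mol to 11.6 kcal/mol. As for the fork, the allyl shift over the chair path is favoured over the allyl shift over the boat path, of the paths computed. A second pair of barriers belongs beside the first: the barrier in electronic energy above the reactant at its lowest located minimum at B3LYP-D3(BJ)/def2-SVP in the gas phase on the allyl shift over the chair path, 8.3 kcal/mol, is lower than that on the allyl shift over the boat path, 16.9 kcal/mol.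

Back to the two geometries, one question at a time. How even is the change on each path? The synchronicity at the transition state of the allyl shift over the boat path, 0.91, is larger than that at the transition state of the allyl shift over the chair path, 0.83. And the breaking bond at the two saddle points? C4-B6 at the transition state of the allyl shift over the chair path, 1.80 Å, is shorter than that bond at the transition state of the allyl shift over the boat path, 1.89 Å.

How does the barrier go with the C4-B6 distance at the transition state in this pair?

In this pair the lower barrier in electronic energy above the reactant at its lowest located minimum at ωB97M-V/def2-TZVP//B3LYP-D3(BJ)/def2-SVP in the gas phase goes with the shorter C4-B6 distance at the transition state.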